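The forecaster thought the substrate and the furan a poor match at first sight. The step as drawn, with labels on the reacting atoms, is `O=C(N1CCCCC1)/[CH:3]=[CH:7]/CCc1ccc(O)c(c1)OC.o1[cH:1][cH:4][cH:9][cH:5]1>>COc1c(ccc(c1)CC[C@@H:7]1[C@H:5]2[CH:9]=[CH:4][C@@H:1]([C@H:3]1C(N1CCCCC1)=O)O2)O`.

The reaction is a Diels-Alder reaction.

In the product C7 is bonded to C5 and C3 to C1, an oxygen bridges C1 and C5, C9-C4 is a double bond, and C7-C3, C5-C9 and C4-C1 have become single bonds. The forecaster saw the structures, the bonds that change, the method and what was asked, and no number.

How high should the barrier be? The forecaster argued that the amide would be a weak acceptor because nitrogen would donate into the carbonyl. It reasoned that the alkyl chain on C7 would add further donation. The forecaster judged that the furan would be reluctant too since it would have to give up the stabilisation of its ring. It concluded that little driving force would reach the transition state. The forecaster guessed a figure for the barrier from these reasons.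

How even should the two new bonds be at the transition state? The forecaster reasoned that C7 would be the electrophilic end with the larger acceptor coefficient. It expected C7-C5 to be the shorter bond despite the alkyl group on C7. It expected C3 to stay farther from C1 since C3 would build up partial negative charge in conjugation with the carbonyl. The forecaster thought that the alkyl group would moderate this imbalance. It guessed a length for each bond on these lines.

Now the energy. For the energies, barriers are counted from the separated molecules, in gas-phase electronic energy. Both geometries and energies were taken from OrbMol v2, which is a neural network potential. The potential approximates ωB97M-V with def2-TZVPD. A small network taught on like steps at the potential's target DFT level corrected geometries and energies alike. The step as a whole comes with a -14.0 kcal/mol reaction energy between the separated, relaxed molecules of both sides. The calculation arrives at a barrier that comes to 19.5 kcal/mol. The blind forecast of 19.0 kcal/mol for the barrier lies 0.5 kcal/mol under the calculated value. A single initial conformer underlies the barrier.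

What do the bonds look like at the saddle point? Wiberg bond orders and charges come from GFN2-xTB. Within the furan part the computed structure has C5-C9 with a bond order of 1.28 in the transition structure, C9-C4 with a bond order of 1.55 and C4-C1 with a bond order of 1.34. The alkene of the substrate shows C7-C3 with a bond order of 1.42. The new bonds carry C7-C5 with a bond order of 0.45 and C3-C1 with a bond order of 0.30.

How long are the new bonds? In the product the calculation gives C7-C5 at 1.55 Å at the end of the path and C3-C1 measuring 1.57 Å at the path's product end. The saddle point shows C7-C5 measuring 1.98 Å. The guess of 2.10 Å for C7-C5 is 0.12 Å longer than the calculated value. The other new bond there shows C3-C1 at 2.27 Å at the saddle. The forecast of 2.36 Å for C3-C1 is 0.09 Å longer than the calculated value. The carbonyl group on the alkene lies under the diene (endo), and the other approach is not told here.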